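`c1coc(/[CH:3]=[CH:1]/[CH2:2][O:4][C:7]#[N:6])c1`

Six atoms carry the whole change: C3, C1, C2, O4, C7, N6. In the reactant `c1coc(/[CH:3]=[CH:1]/[CH2:2][O:4][C:7]#[N:6])c1` they form a chain. C3, which bears the furyl group, is doubly bonded to C1; C1 is joined to the methylene carbon C2; C2 hangs on O4; O4 holds the cyano carbon C7, and C7 ends in N6. The product is `c1coc([C@H:3]([N:6]=[C:7]=[O:4])[CH:1]=[CH2:2])c1`. Reading one drawing against the other: N6-C3 forms and O4-C2 breaks. C2-C1 rises to a double bond, while C1-C3 drops to a single bond. In the cyanate part, C7-O4 rises to a double bond and N6-C7 drops to a double bond. So the nitrogen end of the chain reaches back to C3, the oxygen lets go of C2, and at the saddle point the reacting atoms form a ring of six. The furan itself stays as drawn on both sides, and C3 becomes a stereocentre.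

Note to self on the bookkeeping: the level is B3LYP-D3(BJ)/def2-SVP in the gas phase and the energies are given in electronic energy, unless something else is named; a barrier is counted from the reactant at its lowest located minimum. The saddle point and both minima were optimised there; every other level named below is a single point on those structures.

How high is the barrier at the geometry's own level? For this rearrangement the calculation finds a 12.1 kcal/mol barrier in electronic energy above the reactant at its lowest located minimum at B3LYP-D3(BJ)/def2-SVP in the gas phase. What do the other levels make of the same saddle point, and what do they give for the reaction energy?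

Barriers, taken level by level. Next on my list comes an 11.0 kcal/mol barrier in electronic energy above the reactant at its lowest located minimum at B3LYP-D3(BJ)/6-31G(d)//B3LYP-D3(BJ)/def2-SVP in the gas phase. After that stands a 16.1 kcal/mol barrier in electronic energy above the reactant at its lowest located minimum at PBE0-D3(BJ)/def2-SVP//B3LYP-D3(BJ)/def2-SVP in the gas phase. The range-separated entry is a 19.6 kcal/mol barrier in electronic energy above the reactant at its lowest located minimum at ωB97X-D/def2-SVP//B3LYP-D3(BJ)/def2-SVP in the gas phase. Then come a 21.9 kcal/mol barrier in electronic energy above the reactant at its lowest located minimum at M06-2X/6-31G(d)//B3LYP-D3(BJ)/def2-SVP in the gas phase and a 19.8 kcal/mol barrier in electronic energy above the reactant at its lowest located minimum at M06-2X/6-311+G(d,p)//B3LYP-D3(BJ)/def2-SVP in the gas phase.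

Reaction energies, same order. The starting entry is a reaction energy in electronic energy between the separate, relaxed molecules of the two sides at B3LYP-D3(BJ)/def2-SVP in the gas phase that comes to -22.7 kcal/mol. Beside it goes a reaction energy in electronic energy between the separate, relaxed molecules of the two sides at B3LYP-D3(BJ)/6-31G(d)//B3LYP-D3(BJ)/def2-SVP in the gas phase that comes to -19.4 kcal/mol. Then there is a reaction energy in electronic energy between the separate, relaxed molecules of the two sides at PBE0-D3(BJ)/def2-SVP//B3LYP-D3(BJ)/def2-SVP in the gas phase that comes to -24.8 kcal/mol. Fourth in my notes is a reaction energy in electronic energy between the separate, relaxed molecules of the two sides at ωB97X-D/def2-SVP//B3LYP-D3(BJ)/def2-SVP in the gas phase that comes to -25.2 kcal/mol. The remaining pair is a reaction energy in electronic energy between the separate, relaxed molecules of the two sides at M06-2X/6-31G(d)//B3LYP-D3(BJ)/def2-SVP in the gas phase that comes to -18.2 kcal/mol and a reaction energy in electronic energy between the separate, relaxed molecules of the two sides at M06-2X/6-311+G(d,p)//B3LYP-D3(BJ)/def2-SVP in the gas phase that comes to -19.7 kcal/mol.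

Now the shifts in the barrier, again in that order. Going from B3LYP-D3(BJ)/def2-SVP to B3LYP-D3(BJ)/6-31G(d)//B3LYP-D3(BJ)/def2-SVP, in electronic energy in the gas phase, lowers the barrier, counted from the reactant at its lowest located minimum, by 1.2 kcal/mol. Going from B3LYP-D3(BJ)/def2-SVP to PBE0-D3(BJ)/def2-SVP//B3LYP-D3(BJ)/def2-SVP, in electronic energy in the gas phase, raises the barrier, counted from the reactant at its lowest located minimum, by 3.9 kcal/mol. Going from B3LYP-D3(BJ)/def2-SVP to ωB97X-D/def2-SVP//B3LYP-D3(BJ)/def2-SVP, in electronic energy in the gas phase, raises the barrier, counted from the reactant at its lowest located minimum, by 7.4 kcal/mol. Going from B3LYP-D3(BJ)/def2-SVP to M06-2X/6-31G(d)//B3LYP-D3(BJ)/def2-SVP, in electronic energy in the gas phase, raises the barrier, counted from the reactant at its lowest located minimum, by 9.7 kcal/mol. Going from B3LYP-D3(BJ)/def2-SVP to M06-2X/6-311+G(d,p)//B3LYP-D3(BJ)/def2-SVP, in electronic energy in the gas phase, raises the barrier, counted from the reactant at its lowest located minimum, by 7.7 kcal/mol.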